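`C[C:9](C)=[O+:4][O-:3].Fc1c(F)c(F)c(C[OH:2])c(F)c1F`

Two bonds have to be made, C9-O2 and O3-H2, and one has to be broken, O2-H2, to get from left to right in `C[C:9](C)=[O+:4][O-:3].Fc1c(F)c(F)c(C[OH:2])c(F)c1F>>C[C:9](C)([O:4][OH:3])[O:2]Cc1c(F)c(F)c(F)c(F)c1F`. As drawn, from left to right, this step is a gas-phase addition of the O-H bond of a single water or alcohol molecule across a carbonyl oxide.

In `C[C:9](C)=[O+:4][O-:3]`, C9 carries two methyl groups and a double bond to O4; O4 has a formal plus charge and is joined to O3, which has a formal minus charge. The alcohol is `[OH:2]Cc1c(F)c(F)c(F)c(F)c1F`, where O2 carries H2 on one side and a methylene group on the other. The methylene group is attached to a six-membered ring with five fluorine atoms, and that whole part stays as drawn on both sides. On the right stands `C[C:9](C)([O:4][OH:3])[O:2]Cc1c(F)c(F)c(F)c(F)c1F`. C9 now holds its two methyl groups, O2 and O4, while O4 keeps O3, and O3 holds the former H2. The formal charges are gone and C9-O4 drops to a single bond. H2 has to cross from O2 to O3, and those are the atoms I want to watch, along with C9.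

For the numbers that come, the level is B3LYP-D3(BJ)/def2-SVP in the gas phase and the energies are given in electronic energy, unless something else is named; a barrier is counted from the complex of the two partners. Bond orders are Wiberg bond orders in the IAO basis and charges are IAO charges. Along the path the bonds change in one stage.

Where does the transition state lie on that path? The transition state lies at 30% of the stretch of the path in which the bonds change, and judged by how far the bond changes have come, the transition state is early. Which of O3-H2 and O2-H2 has come further at that transition state? At the transition state, O3-H2 and O2-H2 are about equally far along. And along the whole path, do O3-H2 and O2-H2 change together or one after the other? Along the path O3-H2 and O2-H2 change together.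

At the transition state the bonds to look at are C9-O2, O3-H2 and O2-H2, and in the calculation at 30% of the stretch of the path in which the bonds change the electronic energy at B3LYP-D3(BJ)/def2-SVP in the gas phase is 12.8 kcal/mol above the complex of the two partners, with C9-O2 at 2.06 Å (bond order 0.30), O3-H2 at 1.36 Å (0.34), O2-H2 at 1.12 Å (0.55). How high is that climb? The calculation gives a 12.8 kcal/mol barrier in electronic energy above the complex of the two partners at B3LYP-D3(BJ)/def2-SVP in the gas phase. Beside it stands a 12.7 kcal/mol barrier in electronic energy above the complex of the two partners at ωB97M-V/def2-TZVP//B3LYP-D3(BJ)/def2-SVP in the gas phase.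

Where does each of the three bonds reach the midpoint of its change? C9-O2 reaches half of its change at 41% of the stretch of the path in which the bonds change, O3-H2 reaches half of its change at 36% of that stretch, and O2-H2 reaches half of its change at 37% of that stretch.

Then C9-O2, O3-H2 and O2-H2 are the bonds to read once more: at 96% of the stretch of the path in which the bonds change the electronic energy at B3LYP-D3(BJ)/def2-SVP in the gas phase is 17.3 kcal/mol below the complex of the two partners, with C9-O2 at 1.47 Å (bond order 0.89), O3-H2 at 0.98 Å (0.79), O2-H2 at 1.81 Å (0.07). The point at 96% of that stretch is not the path's end: its energy stands 5.4 kcal/mol above the minimum at the product end of the path. The calculation finds a reaction energy in electronic energy between the minima at the two ends of the path at B3LYP-D3(BJ)/def2-SVP in the gas phase that comes to -22.7 kcal/mol.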